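In the reaction `COc1ccc([C:4]2=[CH:5][C:8](=[O:10])[C:7](=[O:9])[O:6]2)cc1>>COc1ccc([C:4]([CH:5]=[C:8]=[O:10])=[O:6])cc1.[C-:7]#[O+:9]`, C4 carries a benzene ring with a methoxy group in the para position, and C5 carries one hydrogen. C8, next to C5, carries O10 as a carbonyl oxygen, and C7, next to C8, carries O9 in the same way.

The step drawn here, read from left to right, is a loss of carbon monoxide from a furan-2,3-dione to an alpha-oxoketene.

What does the ring of the reactant look like? In `COc1ccc([C:4]2=[CH:5][C:8](=[O:10])[C:7](=[O:9])[O:6]2)cc1` it is a five-membered ring of four carbons and one oxygen, in the sequence C4, C5, C8, C7, O6. O6 closes it by linking C7 to C4. C4 and C5 share the carbon-carbon double bond of the ring, and the two carbonyl carbons C8 and C7 are directly bonded to each other.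

Which atoms are lost from the ring? C7 and O9 are lost as one unit, the carbon monoxide `[C-:7]#[O+:9]`. Two bonds break in the same step: O6-C7 and C7-C8. These are the two ring bonds at C7, and the ring opens with them.

What does the lost unit become? C7-O9 rises to a triple bond. As drawn, C7 bears a formal negative charge and O9 a formal positive charge.

What do the remaining ring atoms become? They form the open chain of `COc1ccc([C:4](=[O:6])[CH:5]=[C:8]=[O:10])cc1`. O6-C4 rises to a double bond, and C4 is now a carbonyl carbon that still bears the benzene ring. C5-C4 drops to a single bond. C8-C5 rises to a double bond. C5 keeps its hydrogen, and C8, with two neighbours now, bears double bonds to both C5 and O10.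

What lies outside the change? The benzene ring and its methoxy group keep all their bonds, and each species as drawn is neutral overall.

Counted from the reactant at its lowest located minimum; in this class one molecule passes through the saddle point; all at B3LYP-D3(BJ)/def2-SVP, geometries and harmonic frequencies too, as an ideal gas at 298.15 K and 1 atm. A Gibbs free energy of activation adds to the electronic barrier the changes in zero-point energy, thermal enthalpy and, times minus the temperature, entropy. In electronic energy 29.2 kcal/mol, in free energy 24.9 kcal/mol: this reaction's correction comes to -4.3 kcal/mol. One molecule keeps its translation and nearly all its rotation: the entropy term alone comes to -2.2 kcal/mol. In the 313 reactions counted for this class the median correction is -4.0 kcal/mol, four in five from -4.5 kcal/mol to -3.2 kcal/mol; here it lies inside that range. Taking 4.0 kcal/mol off the electronic barrier of each of these reactions gave the one in free energy to within 0.8 kcal/mol in at least four cases in five: the margin to keep. Here: 29.2 kcal/mol less 4.0 kcal/mol leaves 25.2 kcal/mol, against 24.9 kcal/mol computed: 0.3 kcal/mol apart, inside the margin.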